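`O=[C:9]=[CH:6]Cl.C[CH:8]=[O:1]>>C[C@H:8]1[C@H:6](Cl)[C:9](=O)[O:1]1`

`O=[C:9]=[CH:6]Cl.COC(=O)[CH:8]=[O:1]>>COC(=O)[C@@H:8]1[C@@H:6](Cl)[C:9](=O)[O:1]1`

Each of the two reactions drawn here, read from left to right, is a [2+2] cycloaddition of a ketene with a carbonyl compound to a beta-lactone.

The single change between the two structures: the methyl member has a methyl group on C8, and the methoxycarbonyl member has a methoxycarbonyl group there, an ester group joined to C8 through its carbonyl carbon. The ketene is chloroketene in both: C9 is double-bonded to its own oxygen and to C6, and C6 carries chlorine and one hydrogen. The carbonyl partner is acetaldehyde in the methyl member and methyl glyoxylate in the methoxycarbonyl member; each is an aldehyde, with C8 double-bonded to O1 and carrying one hydrogen. Two new bonds form in both reactions: C6-C8 joins the chlorine-bearing ketene carbon to the aldehyde carbon, and C9-O1 joins the ketene's carbonyl carbon to the aldehyde oxygen. C6-C9 drops to a single bond, and C8-O1 drops to a single bond. The varied group sits directly on an atom that gains a bond, C8. The products are beta-lactones, four-membered rings of three carbons and one oxygen. The ring carbonyl keeps the ketene's oxygen; chlorine stands on one ring carbon and the varied group on its neighbour.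

Both kinds of energy rest on the geometries computed at B3LYP-D3(BJ)/def2-SVP, and the harmonic frequencies are computed there too; the level B3LYP-D3(BJ)/def2-SVP and the gas phase apply to every barrier here; at 1.0 kcal/mol or less a gap counts as too close to call; the two barriers have the same kind of zero: the separated molecules; to get the zero-point-corrected energy, the harmonic vibrations' zero-point energy is added to the electronic energy.

In electronic energy one finds a barrier of 12.2 kcal/mol for the methyl member and of 11.2 kcal/mol for the methoxycarbonyl member, a gap of 1.0 kcal/mol: too close to call.

In the zero-point-corrected energy the calculation gives 14.1 kcal/mol for the methyl member and 12.8 kcal/mol for the methoxycarbonyl member; the gap is 1.3 kcal/mol, and the lower barrier is the methoxycarbonyl member's.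

Between electronic energy and the zero-point-corrected energy the two barriers move by +1.9 kcal/mol (the methyl member) and +1.6 kcal/mol (the methoxycarbonyl member); the methoxycarbonyl member's barrier less the methyl member's makes a gap of -1.0 kcal/mol before the change and of -1.3 kcal/mol after, a move of 0.3 kcal/mol.

Among 461 counted pairs that 357 reactions of the class form, a barrier's move has a median size of 1.6 kcal/mol, a gap's move one of 0.1 kcal/mol, and eight of ten gaps move by no more than 0.3 kcal/mol; 338 of the pairs have a gap that is called in electronic energy: in the zero-point-corrected energy the order is kept in 333 of these, turned round in none and too close to call in 5; this pair is one of those counted.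

For a further pair of this class, the estimate of the gap in the zero-point-corrected energy is the gap in electronic energy, to within 0.3 kcal/mol in eight cases of ten; the barriers themselves move at least twice as far: 1.6 kcal/mol in the median against 0.1 kcal/mol; none of these numbers says how accurate the harmonic treatment is.

The gap of this pair moves by 0.3 kcal/mol, which lies within the 0.3 kcal/mol that covers eight cases of ten; in electronic energy the two are too close to call; in the zero-point-corrected energy the methoxycarbonyl member has the lower barrier.

How often such an estimate holds was counted on some computed cases of the class; for further cases it may hold less often.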